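Question: how far along its path does the saddle point of this step lie, and where does that place the step among others of its class?

The groups on and next to the reacting atoms can be read off the reaction as drawn: `F[C:7](=[CH2:9])[CH:8]=[O:1].C[C:2]1=[CH:5]C1>>C[C@:2]12C[C@H:5]1[O:1][CH:8]=[C:7](F)[CH2:9]2`. One molecule, `F[C:7](=[CH2:9])[CH:8]=[O:1]`, is an unsaturated aldehyde. Its methylene end C9 carries two hydrogens and is double-bonded to C7. C7 carries a fluorine and is joined by a single bond to C8. C8 carries one hydrogen and is double-bonded to the oxygen O1, which bears no substituent. The fluorine thus stands on the atom next to the reacting end C9, between the two double bonds. The other molecule, `C[C:2]1=[CH:5]C1`, is a cyclopropene with a methyl group. Its double bond joins the ring atoms C2 and C5. C2 carries the methyl group, C5 carries one hydrogen, and the third ring atom, an unlabelled methylene carbon, is bonded to both of them.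

As drawn, from left to right, this step is a hetero-Diels-Alder reaction of a heterodiene with an alkene.

Two bonds form in this step, and no bond of the drawing breaks. C9-C2 forms between the methylene end of the aldehyde and the ring carbon that bears the methyl group. O1-C5 forms between the carbonyl oxygen and the ring carbon that bears the hydrogen. Within the aldehyde, C8-O1 drops to a single bond, C9-C7 drops to a single bond, and C7-C8 rises to a double bond. Within the cyclopropene, C2-C5 drops to a single bond. At the saddle point the reacting atoms C9, C2, C5, O1, C8 and C7 form a ring of six atoms.

The product is `C[C@:2]12C[C@H:5]1[O:1][CH:8]=[C:7](F)[CH2:9]2`. In this drawn structure C2 is bonded to the methyl group, the unlabelled methylene carbon, C5 and C9. C5 is bonded to O1, to that same methylene carbon, to C2 and to one hydrogen. O1 links C5 to C8, and the fluorine stays on C7, which is double-bonded to C8 and singly bonded to C9. C9 is a methylene group between C7 and C2. The three-membered ring survives, and it shares one edge with a new six-membered ring made of C2, C5, O1, C8, C7 and C9.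

Energies are electronic, at B3LYP-D3(BJ)/def2-SVP in the gas phase, counted from the complex of the two partners; how far a bond has come means the share made of its change in Wiberg bond order between the path's two ends. The step has a barrier of 13.7 kcal/mol and a reaction energy of -47.4 kcal/mol. At the saddle point C9-C2 measures 2.16 Å (bond order 0.36) and O1-C5 measures 2.22 Å (bond order 0.25). 31%: so far, on the mean, the two forming bonds have come at the saddle point; over 153 steps of the class, computed alike, the median is 36%, and the middle eight tenths run from 28% to 42%: this step lies inside that span. Up to a reaction energy of -28.7 kcal/mol, their median, these steps make up the more downhill half, with saddle points at a median of 32%; the other half at 39%: in this class the bonds have come less far at the saddle points of the more downhill steps; this step is of the more downhill half. Three classes computed alike, in the order of their median reaction energies, each with that median and with the median of how far the bonds have come at its saddle points: 33 steps of the kind a transfer of two hydrogens from a dihydroarene to an alkene, drawn as one step: -39.0 kcal/mol, 40%; this step's own class, 153 steps: -28.7 kcal/mol, 36%; 70 steps of the kind a sulfoxide syn elimination: +1.4 kcal/mol, 50%. Of every 100 steps of this step's class 67 have the bond in C9-C2's place further along at the saddle point, 0 the one in O1-C5's place, and in 33 the two are level or no call can be made; for this step no call can be made. On a next step of this step's class allow for 8 points to either side of the class's median: eight of ten or more of its steps lie within that; less far the more downhill that next step is. At the more reliable ωB97M-V/def2-TZVP the median reaction energy for the sulfoxide syn elimination would be about +10 kcal/mol in place of +1.4 kcal/mol.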